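The bonds to be made and broken can be read from the labels of `CCC[C:6]#[N+:5][S-:8].CS[C:9](C)=[CH2:2]>>CCC[C:6]1=[N:5][S:8][C@@:9](C)(SC)[CH2:2]1`: C6-C2 and S8-C9 are new on the product side, no pair of bonded atoms comes apart entirely, and neither partner loses an atom. As drawn, from left to right, this step is a 1,3-dipolar cycloaddition of a nitrile sulfide to an alkene. On the left stands the nitrile sulfide `CCC[C:6]#[N+:5][S-:8]`, in which a propyl chain sits on C6, C6 is triply bonded to N5, and N5 is bonded to S8; N5 carries the formal positive charge and S8 the formal negative charge. Its partner is the alkene `CS[C:9](C)=[CH2:2]`, with a double bond C2-C9: C2 is a methylene end with two hydrogens, and C9 bears a methyl group and a methylsulfanyl group, attached through its sulfur. On the right stands `CCC[C:6]1=[N:5][S:8][C@@:9](C)(SC)[CH2:2]1`, one molecule without formal charges, containing a five-membered ring of C6, N5, S8, C9 and C2. The methylene end is tied to the carbon with the propyl chain, and the sulfur of the dipole is tied to the substituted alkene carbon. C6-N5 is drawn triple on the left and double on the right. C2-C9 drops to a single bond. C9 is a stereocentre in the product, drawn as one configuration. Reaction energies are differences between the separate, relaxed molecules of the two sides; both levels are run on one set of geometries, from B3LYP-D3(BJ)/def2-SVP; electronic energies in the gas phase are used throughout. This step's reaction energy reads -44.7 kcal/mol at B3LYP-D3(BJ)/def2-SVP and -50.4 kcal/mol at ωB97M-V/def2-TZVP: a shift of -5.7 kcal/mol. Among the 792 steps counted for this class, the shift has its median at -7.6 kcal/mol; -9.4 kcal/mol to -6.3 kcal/mol holds eight of ten; among those counted, this step lies over that span. As to a further step of the class, take 7.6 kcal/mol off the value at B3LYP-D3(BJ)/def2-SVP, and the result estimates that step's reaction energy at ωB97M-V/def2-TZVP, with a margin of 1.8 kcal/mol (how far that span reaches from its median); the margin tells how well the one level can stand in for the other in this class, not how accurate either is. Applied to this step, the rule turns -44.7 kcal/mol into -52.3 kcal/mol (less 7.6 kcal/mol); at ωB97M-V/def2-TZVP the calculation gives -50.4 kcal/mol; the difference, 1.9 kcal/mol, is outside the margin.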